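`C[C:2]([CH2:9][O:6]O)=[C:4](C)C`

Look at the ring of four atoms in which everything changes: O6, C9, C2 and C4. You find all of them in the reactant, `C[C:2]([CH2:9][O:6]O)=[C:4](C)C`. C9 is a methylene carbon that carries the hydroperoxy group through O6. C9 is bonded to C2, and C2 is joined by a double bond to C4. C2 bears one methyl group, C4 bears two. O6 has a second oxygen on it, the one with the hydrogen, and that oxygen-oxygen bond is the same on both sides.

Now set the product beside it: `C[C:2](=[CH2:9])[C:4](C)(C)[O:6]O`. What has changed? C9-O6 breaks and C4-O6 forms. C2-C9 rises to a double bond, and C4-C2 drops to a single bond. The hydroperoxy group stands at the other terminus of a three-carbon unit, and the double bond has changed sides. C9 is now a terminal methylene carbon, and C4 carries two methyl groups, C2 and O6.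

Two questions are open from the drawings alone. How close is O6 to each of the two carbons at the saddle point? And which of the two carbon-oxygen bonds has come further in its change there?

Take the distances. The calculation gives a saddle point at which C4-O6 at the transition state, 2.28 Å, is longer than C9-O6, 2.16 Å.

For the second question you need a definition: by bond order is meant the Wiberg bond order in the IAO basis, by charge the IAO charge, at B3LYP-D3(BJ)/def2-SVP on the data set's geometries. On the two changing bonds the calculation finds that C9-O6 is further along than C4-O6 at the transition state. You can put figures to each: C9-O6 stands at 60% of its change in bond order at the transition state, and C4-O6 stands at 33% of its change in bond order. What holds O6 in this picture? The calculation gives a C9-O6 bond order of 0.39 and a C4-O6 bond order of 0.32.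

And the carbon chain between them? There the calculation gives a C2-C9 bond order of 1.46 and a C4-C2 bond order of 1.38. Where does the charge sit? The calculation puts a charge of -0.38 e on O6, with a charge of -0.17 e on C9 and a charge of 0.15 e on C4.

Which side does the saddle point look like? According to the calculation, the transition state is central.

Now you can ask what this costs, and a convention comes with the energies: the level is B3LYP-D3/TZVP in the gas phase and the energies are given in electronic energy, unless something else is named; a barrier is counted from the reactant as the data set optimised it on its own. The RGD1 data set gives the energies, at B3LYP-D3/TZVP; ours, on the set's geometries, are the bond orders and charges, at B3LYP-D3(BJ)/def2-SVP; the set assigned the saddle point to this reaction with a trained classifier, and it reports no path followed from it at a DFT level. The data set lists this step in the opposite direction: the side told here as the reactant is the one that it lists as the product, and the barrier told here is counted from the data set's own energies of the saddle point and of that side.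

How high is the climb? The calculation gives a barrier in electronic energy at B3LYP-D3/TZVP in the gas phase (above the reactant as the data set optimised it on its own) that comes to 46.0 kcal/mol. How do the two sides compare? The calculation gives a reaction energy in electronic energy at B3LYP-D3/TZVP in the gas phase (between the molecules of the two sides, each as the data set optimised it on its own) that comes to -2.4 kcal/mol. And the way back? For that the calculation gives a reverse barrier in electronic energy at B3LYP-D3/TZVP in the gas phase (above the product as the data set optimised it on its own) that comes to 48.4 kcal/mol.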